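Note to self: read the drawing before touching any energy. On the left stands `Cc1ccc([N+:7](=[CH2:2])[CH-:6]/[CH:3]=[CH:10]\[CH3:8])cc1`. C2 is a methylene carbon with a double bond to N7, and N7 bears the formal plus charge and a para-tolyl ring. C6, also bonded to N7, bears the formal minus charge and one hydrogen. At the other reacting end, C8 is a methyl carbon, H8 is one of its three hydrogens, and its neighbour C10 holds one hydrogen and a double bond to C3. On the right stands `Cc1ccc([N:7]([CH3:2])/[CH:6]=[CH:3]\[CH:10]=[CH2:8])cc1`, a neutral molecule in which N7 has three single bonds, to C2, to C6 and to the ring. The step drawn here, read from left to right, is a [1,6] shift of hydrogen from a methyl group, cis to the dipole on the far carbon of the vinyl group, to the methylene end of a vinyl azomethine ylide, giving an N-methyl-1-aminodiene. New on the product side is H8-C2; gone is H8-C8. C2 now carries three hydrogens, and N7-C2 drops to a single bond. C8 keeps two hydrogens and becomes the terminal carbon of the diene, as C8-C10 rises to a double bond. C10-C3 drops to a single bond. C3-C6 rises to a double bond, drawn with N7 and C10 cis across it. The geometries come from B3LYP-D3(BJ)/def2-SVP and stay the same at both levels; the comparison is of electronic energies in the gas phase; a reaction energy is the difference between the reactant and the product, each at its lowest located minimum. This step's reaction energy is -27.5 kcal/mol at M06-2X/def2-TZVP and -28.4 kcal/mol at ωB97M-V/def2-TZVP; the shift is -0.9 kcal/mol. Within the class, over 127 counted steps, the median shift is -1.7 kcal/mol and eight of ten fall between -2.6 kcal/mol and -1.0 kcal/mol; this step, one of those counted, lies over that span. For a further step in this class, the estimate of the reaction energy at ωB97M-V/def2-TZVP is the value at M06-2X/def2-TZVP less 1.7 kcal/mol, allowing 0.9 kcal/mol, that span's farthest reach from its median; the margin tells how well the one level can stand in for the other in this class, not how accurate either is; a margin of more than half the median (0.9 kcal/mol on 1.7 kcal/mol) leaves the sign of the shift settled in eight cases of ten and its size open between -2.6 kcal/mol and -1.0 kcal/mol: what carries over is which way, not how far. Worked on this step, -27.5 kcal/mol less 1.7 kcal/mol makes -29.2 kcal/mol; the calculation at ωB97M-V/def2-TZVP has -28.4 kcal/mol; the difference, 0.8 kcal/mol, is inside the margin; without the median shift the two values lie 0.9 kcal/mol apart; a step beyond the span's end nearer the median can still lie inside the margin, which is the span's longer side.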